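What is there to read before any barrier is quoted? The drawn reaction is `[CH:6]#[N+:2][S-:1].C1C[C:8](=[O:9])C1>>C1C[C:8]2(C1)[S:1][N:2]=[CH:6][O:9]2`. On one side stands `[CH:6]#[N+:2][S-:1]`: C6 bears a single hydrogen and a triple bond to N2, N2 carries the formal positive charge, and S1, bonded to N2, carries the formal negative charge. On the other side stands `[O:9]=[C:8]1CCC1`, a four-membered ring. C8 is its carbonyl carbon, O9 is the carbonyl oxygen, and two ring methylene groups sit next to C8. C6-O9 forms and S1-C8 forms. O9-C8 drops to a single bond, and C6-N2 drops to a double bond. As drawn, from left to right, this step is a 1,3-dipolar cycloaddition of a nitrile sulfide to a carbonyl group.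

What has to be known before "the barrier" means anything? Which kind of energy is quoted, and from which starting point is it counted? How does the number change from one kind to the next? Energies are given in electronic energy at ωB97M-V/def2-TZVP//B3LYP-D3(BJ)/def2-SVP in the gas phase, unless something else is named, and a barrier is counted from the separated molecules. For this saddle point the calculation gives a barrier of 9.0 kcal/mol in electronic energy above the separated molecules at ωB97M-V/def2-TZVP//B3LYP-D3(BJ)/def2-SVP in the gas phase.

What happens once zero-point energy enters? The step then carries a barrier of 11.0 kcal/mol in electronic energy with zero-point energy above the separated molecules at ωB97M-V/def2-TZVP//B3LYP-D3(BJ)/def2-SVP in the gas phase. And enthalpy? Here going from electronic energy to enthalpy at B3LYP-D3(BJ)/def2-SVP in the gas phase moves the barrier, counted from the separated molecules, by 0.9 kcal/mol, which counts as about the same. What of free energy in the harmonic treatment? The step comes out with a barrier of 22.3 kcal/mol in free energy (harmonic, 1 atm) above the separated molecules at ωB97M-V/def2-TZVP//B3LYP-D3(BJ)/def2-SVP in the gas phase.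

The soft vibrations need a look of their own. The treatment of low modes after Grimme places each vibration's entropy between that of a harmonic oscillator and that of a free rotor, nearer the rotor the softer the vibration, while zero-point energy and enthalpy stay harmonic. With that treatment the step carries a barrier of 22.2 kcal/mol in free energy (low modes after Grimme, 1 atm) above the separated molecules at ωB97M-V/def2-TZVP//B3LYP-D3(BJ)/def2-SVP in the gas phase.

What does the standard state do? For the harmonic treatment the step has a barrier of 20.4 kcal/mol in free energy (harmonic, 1 M) above the separated molecules at ωB97M-V/def2-TZVP//B3LYP-D3(BJ)/def2-SVP in the gas phase. For the low modes after Grimme it has a barrier of 20.3 kcal/mol in free energy (low modes after Grimme, 1 M) above the separated molecules at ωB97M-V/def2-TZVP//B3LYP-D3(BJ)/def2-SVP in the gas phase.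

What happens when the starting point of the count moves? In free energy the calculation has a barrier of 18.8 kcal/mol in free energy (low modes after Grimme, 1 atm) above the complex of the two partners at ωB97M-V/def2-TZVP//B3LYP-D3(BJ)/def2-SVP in the gas phase. In bare electronic energy the step shows a barrier of 15.9 kcal/mol in electronic energy above the complex of the two partners at ωB97M-V/def2-TZVP//B3LYP-D3(BJ)/def2-SVP in the gas phase. How far apart do the two zeros lie? Counted from the complex of the two partners the barrier in electronic energy at B3LYP-D3(BJ)/def2-SVP in the gas phase is 8.0 kcal/mol higher than counted from the separated molecules. Keep basis-set superposition in mind: with a double-zeta basis, partners that sit close use each other's basis functions, so the complex and the saddle point both come out a few kcal/mol too low relative to the separated molecules.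

Where does the step lead? The path ends with a -32.5 kcal/mol reaction energy in electronic energy between the minima at the two ends of the path at ωB97M-V/def2-TZVP//B3LYP-D3(BJ)/def2-SVP in the gas phase. The calculation also has a -24.6 kcal/mol reaction energy in electronic energy between the minima at the two ends of the path at B3LYP-D3(BJ)/def2-SVP in the gas phase.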